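I start at the selenium end. My molecule is `C[Se@:1](=[O:7])[C:4](C)(C)[CH2:9]C1CCC1`. Se1 carries a methyl group and the oxygen O7, and it is also bonded to C4. C4 carries two methyl groups and the methylene carbon C9. C9 carries the cyclobutyl ring. O7 has no hydrogen on it as drawn. In the products it has one. That is my thread: which hydrogen does O7 take? Two kinds of carbon next to C4 hold hydrogens, the methylene carbon C9 and the methyl carbons.

I write down the methylene hydrogen path: `C[Se@:1](=[O:7])[C:4](C)(C)[CH2:9]C1CCC1>>C[Se:1][OH:7].C[C:4](C)=[CH:9]C1CCC1`. H9 is the hydrogen that moves. H9-O7 forms. H9-C9 breaks. C4-Se1 breaks. C9-C4 rises to a double bond, and Se1-O7 drops to a single bond. The products are `C[Se]O` and the trisubstituted alkene `CC(C)=CC1CCC1`.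

Now the other branch, with its own labels: `C[Se@@:1](=[O:7])[C:4](C)(CC1CCC1)[CH3:5]`. This drawing is the mirror image of the first, but either enantiomer can take either path. The methyl carbon is C5 and its hydrogen is H5. The methyl hydrogen path runs as `C[Se@@:1](=[O:7])[C:4](C)(CC1CCC1)[CH3:5]>>C[Se:1][OH:7].C[C:4](CC1CCC1)=[CH2:5]`. H5-O7 forms. H5-C5 breaks. C4-Se1 breaks here too. C5-C4 rises to a double bond, and Se1-O7 drops to a single bond. The selenium product is again `C[Se]O`, and the alkene is the terminal one, `C=C(C)CC1CCC1`, with the cyclobutyl ring still on its methylene carbon.

I fix the fork. Two bonds break and one forms on each path. The paths differ in the carbon that gives up its hydrogen.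

What would one expect from these structures alone? The forecaster reasoned that the methylene path would give the more substituted alkene. It thought that this alkene would be the more stable product, and that some of that gain would reach the transition state through the partial double bond between C4 and C9. The forecaster argued that a syn approach of the methylene hydrogen to O7 would force the cyclobutyl group toward a methyl group on C4 and toward the selenium fragment. The forecaster assumed that a methyl hydrogen would swing into place with no ring to push against those methyl groups. The forecaster judged that the cost of the ring's approach would outweigh the gain from the product. The forecaster expected that the methyl hydrogen path would have the lower barrier.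

The level is ωB97M-V/def2-TZVP//B3LYP-D3(BJ)/def2-SVP in the gas phase, the energies are given in electronic energy and a barrier is counted from the reactant at its lowest located minimum, unless something else is named. The blind forecast that the methyl hydrogen path would have the lower barrier does not hold: the barrier in electronic energy above the reactant at its lowest located minimum at ωB97M-V/def2-TZVP//B3LYP-D3(BJ)/def2-SVP in the gas phase on the methylene hydrogen path, 25.3 kcal/mol, and that on the methyl hydrogen path, 25.4 kcal/mol, are about the same.

Next I go to the saddle points. For how far each bond has come, bond orders are Wiberg bond orders in the IAO basis, at B3LYP-D3(BJ)/def2-SVP. I begin with the methylene hydrogen path. Its saddle point has lengths of 1.34 Å for H9-O7 and 1.28 Å for H9-C9 and 2.57 Å for C4-Se1 at the transition state of the methylene hydrogen path. H9-C9 and H9-O7 are about equally far along at the transition state of the methylene hydrogen path.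

I cross to the other branch. The optimised structure there has lengths of 1.34 Å for H5-O7 and 1.29 Å for H5-C5 and 2.58 Å for C4-Se1 at the transition state of the methyl hydrogen path. At the transition state of the methyl hydrogen path, H5-C5 and H5-O7 are about equally far along.

Now I put the two barriers against each other. In the calculation, the barrier in electronic energy above the reactant at its lowest located minimum at ωB97M-V/def2-TZVP//B3LYP-D3(BJ)/def2-SVP in the gas phase of the methyl hydrogen path and that of the methylene hydrogen path lie 0.1 kcal/mol apart, which counts as about the same. I commit to the plain statement: the methylene hydrogen path and the methyl hydrogen path lie too close to name a winner.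

Where on its path does each saddle point stand? The transition state is central in both paths. I set the two structures side by side. Here the two paths are about the same in the C4-Se1 distance, the mean share of their change in bond order that the three forming and breaking bonds have made and the synchronicity, all at the transition state.

What about the two sides of each reaction? I compare the products with the reactant. The reaction energy in electronic energy between the separate, relaxed molecules of the two sides at ωB97M-V/def2-TZVP//B3LYP-D3(BJ)/def2-SVP in the gas phase on the methylene hydrogen path, 1.3 kcal/mol, and that on the methyl hydrogen path, 2.3 kcal/mol, are about the same.

I close on the barrier pair at the geometry's own level: the barrier in electronic energy above the reactant at its lowest located minimum at B3LYP-D3(BJ)/def2-SVP in the gas phase on the methylene hydrogen path, 17.2 kcal/mol, and that on the methyl hydrogen path, 17.6 kcal/mol, are about the same.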